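Notes on this step, for later. The forecaster saw the structures, the bonds that change, the level, the medium and what was asked, and it saw no number from the calculation.

The step as drawn: `CC(C)[C@H]1[C@H](C)[C@@:1]2(C)[N:2]=[CH:6][C@@H:8]1[N:3]=[N:5]2>>CC(C)[C@H]1[C@H](C)[C:1](C)=[N:2][CH:6]=[CH:8]1.[N:3]#[N:5]`. The step drawn here, read from left to right, is a retro-Diels-Alder loss of dinitrogen from the bicyclic adduct of an azine and an alkene.

The left side is `CC(C)[C@@H]1[C@@H:8]2[CH:6]=[N:2][C@@:1](C)([N:5]=[N:3]2)[C@H]1C`. A six-membered ring runs through C1, N2, C6, C8, N3 and N5, with one double bond between N2 and C6 and another between N3 and N5. Two further carbons bridge C1 and C8: the one next to C1 bears a methyl group, and the one next to C8 bears the isopropyl group. C1 also carries its own methyl group and is quaternary, while C8 holds one hydrogen. The right side is the six-membered ring `C[C:1]1=[N:2][CH:6]=[CH:8][C@@H](C(C)C)[C@@H]1C` plus dinitrogen, `[N:3]#[N:5]`. Reading across, C1-N5 and N3-C8 break. C1-N2 rises to a double bond, C8-C6 rises to a double bond, C6-N2 drops to a single bond, and N5-N3 rises to a triple bond.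

The forecaster reasoned that the new triple bond would make the step release a great deal of energy. The forecaster thought that opening the bicyclic cage should add to that gain. It concluded that the transition state should come early. The forecaster argued that two strong carbon-nitrogen bonds would have to stretch, and that this cost would eat into the gain in conjugation. It guessed one figure for the barrier from that balance. The forecaster judged the two breaking bonds to be unequal. The forecaster reasoned that electron deficiency at C1 would be eased by the methyl group and, mistakenly, that it would be spread onto the lone pair of N2, which in fact lies in the plane of the imine, outside the π system. C8 was thought to get less help from its neighbours. The forecaster concluded that C1-N5 should be the longer bond at the transition state and that N3-C8 should be stretched somewhat less.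

Now the calculation. The climb comes next, and with it the convention for energies: barriers are counted from the minimum at the reactant end of the path; unless something else is named they are given in electronic energy, in the gas phase, at ωB97M-V/def2-TZVP//B3LYP-D3(BJ)/def2-SVP. On the geometries optimised at B3LYP-D3(BJ)/def2-SVP, the saddle point's and those of the minima on both sides, the barrier in electronic energy above the minimum at the reactant end of the path in the gas phase comes to 6.8 kcal/mol at B3LYP-D3(BJ)/def2-SVP, 6.6 kcal/mol at B3LYP-D3(BJ)/6-31G(d), 9.3 kcal/mol at PBE0-D3(BJ)/def2-TZVP, 11.5 kcal/mol at ωB97X-D/def2-SVP and 10.1 kcal/mol at ωB97M-V/def2-TZVP. The blind forecast of 22.0 kcal/mol for the barrier in electronic energy above the minimum at the reactant end of the path at ωB97M-V/def2-TZVP//B3LYP-D3(BJ)/def2-SVP in the gas phase came out 11.9 kcal/mol too high. The whole step comes with a reaction energy of -34.8 kcal/mol in electronic energy between the minima at the two ends of the path at ωB97M-V/def2-TZVP//B3LYP-D3(BJ)/def2-SVP in the gas phase.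

On to the saddle point itself, which the calculation characterises with a single imaginary frequency of 491i cm-1. Of the stretching of the two breaking bonds in the imaginary mode, C1-N5 makes up 46%, and of the stretching of the two breaking bonds in the imaginary mode, N3-C8 makes up 54%.

Take the bond at the methyl-bearing carbon: the path opens with C1-N5 at 1.52 Å at the reactant end of the path, and the saddle point has C1-N5 at 1.81 Å at the transition state. The forecast of 2.05 Å for C1-N5 came out 0.24 Å too long. On the other side of the ring, the optimised structures give N3-C8 at 1.52 Å at the reactant end of the path and N3-C8 at 1.84 Å at the transition state. The forecast of 1.85 Å for N3-C8 came out 0.01 Å too long, which counts as a hit.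

Bond orders next. The bond orders are of Wiberg's kind, in the IAO basis and the charges are IAO charges, at B3LYP-D3(BJ)/def2-SVP. The two breaking bonds come with a C1-N5 bond order of 0.57 at the transition state and an N3-C8 bond order of 0.57. Around the rest of the ring there are a C1-N2 bond order of 1.24, a C8-C6 bond order of 1.24 and a C6-N2 bond order of 1.59. The departing nitrogen pair has an N5-N3 bond order of 2.33.

Now the look of the transition state. Along the path the bonds change in one stage, and along the path N3-C8 and C1-N5 change together. For the two breaking bonds the calculation reports a synchronicity of 0.99 at the transition state. C1-N5 has made 38% of its change in bond order at the transition state, and N3-C8 has made 39% of its change in bond order. On average the two breaking bonds stand at 38% of their change in bond order. The blind forecast that the transition state would be early holds: this is an early transition state.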